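As drawn, the azide `C[Si](C)(C)[N:9]=[N+:7]=[N-:2]` carries a trimethylsilyl group on N9, with N7 in the middle and N2 at the free end. The alkene `[CH2:3]=[CH:5]OC(C)=O` bears an acetoxy group on C5, while C3 is an unsubstituted methylene end. In the product `CC(=O)O[C@H:5]1[CH2:3][N:9]([Si](C)(C)C)[N:7]=[N:2]1` the bonds N9-C3 and N2-C5 are new bonds, and C3-C5 and N9-N7 each drop to a single bond; the drawn product contains a ring of five atoms.

From the structures one would expect a slow cycloaddition. The forecaster reasoned that a single ester oxygen on the alkene would not ease the approach of the azide by much. It reasoned that the silyl group on N9 would add some cost on its way to the methylene end. For the reaction energy the forecaster argued that trading two pi bonds for two sigma bonds should release energy, and it thought that the stabilisation given up by the azide and the closing of the ring would temper that release.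

A convention comes before any value: unless something else is named, an energy here is an electronic energy at ωB97M-V/def2-TZVP on geometries from B3LYP-D3(BJ)/def2-SVP in the gas phase, and a barrier is counted from the separated molecules. For the saddle point the calculation gives a 23.8 kcal/mol barrier in electronic energy above the separated molecules at ωB97M-V/def2-TZVP//B3LYP-D3(BJ)/def2-SVP in the gas phase. Concerning this height, the blind forecast of 22.0 kcal/mol for the barrier in electronic energy above the separated molecules at ωB97M-V/def2-TZVP//B3LYP-D3(BJ)/def2-SVP in the gas phase came out 1.8 kcal/mol too low, which counts as a hit. The two sides of the equation are separated by a -24.5 kcal/mol reaction energy in electronic energy between the separate, relaxed molecules of the two sides at ωB97M-V/def2-TZVP//B3LYP-D3(BJ)/def2-SVP in the gas phase. The blind forecast of -30.0 kcal/mol for the reaction energy in electronic energy between the separate, relaxed molecules of the two sides at ωB97M-V/def2-TZVP//B3LYP-D3(BJ)/def2-SVP in the gas phase came out 5.5 kcal/mol too low.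

The same saddle point can be quoted in other kinds of energy. Zero-point energy is the vibrational energy that a molecule keeps even in its lowest vibrational state. Once it is included, going from electronic energy to electronic energy with zero-point energy at B3LYP-D3(BJ)/def2-SVP in the gas phase raises the barrier, counted from the separated molecules, by 1.5 kcal/mol. For the enthalpy, going from electronic energy to enthalpy at B3LYP-D3(BJ)/def2-SVP in the gas phase moves the barrier, counted from the separated molecules, by 0.6 kcal/mol, which counts as about the same. The free energy is a different matter: going from electronic energy to free energy (harmonic, 1 atm) at B3LYP-D3(BJ)/def2-SVP in the gas phase raises the barrier, counted from the separated molecules, by 15.8 kcal/mol. With the low modes treated after Grimme, going from electronic energy to free energy (low modes after Grimme, 1 atm) at B3LYP-D3(BJ)/def2-SVP in the gas phase raises the barrier, counted from the separated molecules, by 16.1 kcal/mol. Referred to the other standard state, the harmonic treatment yields a 37.7 kcal/mol barrier in free energy (harmonic, 1 M) above the separated molecules at ωB97M-V/def2-TZVP//B3LYP-D3(BJ)/def2-SVP in the gas phase.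

There remains the starting point of the count. The two molecules form a complex ahead of the saddle point, and from there the computed value is a 27.1 kcal/mol barrier in electronic energy above the complex of the two partners at ωB97M-V/def2-TZVP//B3LYP-D3(BJ)/def2-SVP in the gas phase. At the level of the geometries, counted from the complex of the two partners the barrier in electronic energy at B3LYP-D3(BJ)/def2-SVP in the gas phase is 7.1 kcal/mol higher than counted from the separated molecules. The depth of the complex is no sharp number here: in a double-zeta basis close partners borrow each other's basis functions, and that lowers both the complex and the transition state by a few kcal/mol against the separated molecules.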